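`CC[C@]1(C(=O)OC)C[C@@H:5]2[N:9]=[N:2][C@@:3]1(C)[N:7]=[N:6]2`

C3 carries a methyl group and is bonded to a quaternary ring carbon that holds an ethyl group and a methyl ester. C5 carries a hydrogen and is bonded to a methylene group, and that methylene leads to the same quaternary carbon. Each of these two bridgehead carbons also bears two nitrogens: C3 is bonded to N2 and N7, C5 to N9 and N6. N2 and N9 are joined by a double bond, as are N7 and N6. The step as drawn is `CC[C@]1(C(=O)OC)C[C@@H:5]2[N:9]=[N:2][C@@:3]1(C)[N:7]=[N:6]2>>CC[C@]1(C(=O)OC)C[CH:5]=[N:9][N:2]=[C:3]1C.[N:6]#[N:7]`. The step drawn here, read from left to right, is a retro-Diels-Alder loss of dinitrogen from the bicyclic adduct of an azine and an alkene. Two bonds break, C3-N7 and N6-C5, and N7 leaves with N6 as dinitrogen. In the drawing, C3-N2 rises to a double bond, C5-N9 rises to a double bond, N7-N6 rises to a triple bond, and N9-N2 drops to a single bond. The organic product keeps a six-membered ring.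

The forecaster reasoned that the two breaking bonds would be inequivalent. The forecaster argued that partial radical or cationic character at C3 would be better stabilized by its extra alkyl substituent. It expected C3-N7 to lengthen first, and it expected N6-C5 to follow only after the transition state. The forecaster pictured a path in two stages: C3-N7 cleavage would dominate the first, and N6-C5 would break in the second. The forecaster argued that a strongly downhill reaction should have an early transition state, with C3-N7 only modestly stretched and N6-C5 nearly intact. The forecaster reasoned that the bridgehead substitution should lower the barrier somewhat.

For the energies that follow, the level is B3LYP-D3(BJ)/def2-SVP in the gas phase and the energies are given in electronic energy, unless something else is named; a barrier is counted from the minimum at the reactant end of the path. By bond order is meant the Wiberg bond order in the IAO basis.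

Where on the path does the transition state lie? The transition state lies at 29% of the stretch of the path in which the bonds change. The bonds to look at there are C3-N7 and N6-C5: 29% into the stretch of the path in which the bonds change, the electronic energy at B3LYP-D3(BJ)/def2-SVP in the gas phase stands at 8.7 kcal/mol above the minimum at the reactant end of the path; C3-N7 is 1.84 Å long (bond order 0.55), N6-C5 is 1.78 Å long (0.59). At the transition state, C3-N7 and N6-C5 are about equally far along. The blind forecast that the transition state would be early does not hold: judged by how far the bond changes have come, the transition state is central.

The climb to this saddle point comes out as a barrier of 8.7 kcal/mol in electronic energy above the minimum at the reactant end of the path at B3LYP-D3(BJ)/def2-SVP in the gas phase. Beside it stands a barrier of 11.5 kcal/mol in electronic energy above the minimum at the reactant end of the path at ωB97M-V/def2-TZVP//B3LYP-D3(BJ)/def2-SVP in the gas phase. On the height of the climb, the blind forecast of 28.0 kcal/mol for the barrier in electronic energy above the minimum at the reactant end of the path at B3LYP-D3(BJ)/def2-SVP in the gas phase lies 19.3 kcal/mol over the calculated value.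

Do C3-N7 and N6-C5 change together or one after the other? The blind forecast that C3-N7 would change before N6-C5 along the path does not hold: along the path C3-N7 and N6-C5 change together. C3-N7 reaches half of its change at 33% of the stretch of the path in which the bonds change, and N6-C5 reaches half of its change at 35% of that stretch. As for the shape of the path, the blind forecast that the path would run in two stages does not hold: the path runs in one stage.

Returning to C3-N7 and N6-C5, 51% into the stretch of the path in which the bonds change, the electronic energy at B3LYP-D3(BJ)/def2-SVP in the gas phase stands at 1.1 kcal/mol above the minimum at the reactant end of the path; C3-N7 is 2.05 Å long (bond order 0.26), N6-C5 is 2.02 Å long (0.28). Subsequently, at C3 and C5, 100% into that stretch the energy stands at -21.9 kcal/mol; C3-N7 is 2.43 Å long (bond order 0.05), N6-C5 is 2.52 Å long (0.05).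

The point at 100% of that stretch is not the path's end: its energy stands 14.5 kcal/mol above the minimum at the product end of the path. The whole step has a reaction energy of -36.4 kcal/mol in electronic energy between the minima at the two ends of the path at B3LYP-D3(BJ)/def2-SVP in the gas phase.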